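Picture what the forecaster had in front of it: the drawn reactant, the drawn product, and the list of bonds that change. What did it lack? Every number of the calculation. You can put yourself in the same seat. The reactant is `[H]/N=[C:2](\C[CH:9]=[C:5](N)N)[NH2:1]`, an open chain, and the product is `[H]/N=[C:2]1\C[C@@H:9]1[C:5](N)(N)[NH2:1]`, which holds a three-membered ring. Read the labels with me. C2-C9 forms and C5-N1 forms, while C2-N1 breaks. In the reactant the amino nitrogen N1 sits on C2. In the product it sits on C5, which then bears three amino groups.

How did the forecaster get from there to its guesses? The forecaster reasoned that the reactant has two stabilising conjugated units, the amidine and the diaminoethene, and that both would be destroyed. It thought that the product should therefore lie above the reactant in energy. From that the forecaster inferred a late transition state, one that would look like the product. It pictured N1 as having to bend from one carbon to another while the small ring closes, and it expected that geometric demand to make the barrier high. For the lengths, the forecaster reasoned that C2-N1 should be stretched at the transition state. It expected C5-N1 to be the shorter of the two, since it thought that this bond would have to mature for the product to be reached.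

Bond orders (Wiberg, IAO basis) and IAO charges are ours, at B3LYP-D3(BJ)/def2-SVP on the geometries of the RGD1 data set. The saddle point and the energies are that set's own: electronic energies at B3LYP-D3/TZVP in the gas phase, each side as the set optimised it. The set assigned the saddle point to this reaction with a trained classifier, and it reports no path followed from it at a DFT level.

Where do you look at the saddle point? At the four reacting atoms, which form a ring there. Take the nitrogen's new bond. The optimised structure has C5-N1 measuring 1.58 Å at the transition state. For this bond, the forecast of 1.95 Å for C5-N1 was 0.37 Å too long. Now turn to the bond that N1 gives up. In the same structure you find C2-N1 measuring 1.61 Å. The forecast of 2.10 Å for C2-N1 was 0.49 Å too long. The carbon-carbon bond of the ring completes the set, with C2-C9 measuring 1.70 Å.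

How far has each bond come? In bond-order terms, C5-N1 has made 81% of its change in bond order, and C2-C9 has made 68% of its change in bond order. For the breaking bond, C2-N1 has made 41% of its change in bond order. You can put that in one figure: on average the three forming and breaking bonds stand at 63% of their change in bond order. On the position of the saddle point, the blind forecast that the transition state would be late holds: this is a late transition state.

And how high is all this? Begin with the two sides: the calculation gives a reaction energy that comes to 39.8 kcal/mol. For the way back there is a reverse barrier of 42.0 kcal/mol above the product. In the forward direction the climb comes out as a barrier of 81.8 kcal/mol above the reactant. As to that height, the blind forecast of 52.0 kcal/mol for the barrier was 29.8 kcal/mol too low.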